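What does it cost to tie the radical carbon of this arene to its own allyl group? On the board we have `c1c(c(O)cc(c1)N1CC[C@H]2[C@@H]1c1c(N3CCC[C@H]32)[c:6]c(OC[CH:3]=[CH2:4])c(OC)c1)OC>>c12cc(c3[c:6](c1N1CCC[C@H]1[C@H]1CCN([C@H]12)c1cc(c(OC)cc1)O)[C@H:3](CO3)[CH2:4])OC`. As drawn, the step is a five-membered ring closure by an aryl radical on an allyl group.

Let us read the left side first. C6 is the ring carbon that carries the open valence. One neighbour of C6 bears the nitrogen of the fused ring, and the other bears the oxygen of the allyl ether. That oxygen carries a methylene group, which is bonded to C3, and C3 is double-bonded to the terminal carbon C4.

Now the right side. C3-C6 forms, and no bond breaks as drawn. C4-C3 becomes a single bond. C4 is now a methylene end with the open valence, attached to the new ring through C3.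

So what do we ask of the saddle point? How far apart are C3 and C6 there, and how much has the double bond stretched? We find C3-C6 of length 2.28 Å at the transition state, beside C3-C6 of length 1.52 Å at the end of the path. For the bond between C3 and C4, we have a C4-C3 length of 1.32 Å at the path's reactant end, then C4-C3 measuring 1.35 Å at the transition state, and C4-C3 measuring 1.49 Å in the path's last minimum.

That brings us back to our opening question: how high is the climb, and where does the step finish? For the numbers that come now, the measure is gas-phase free energy (low modes treated after Grimme, at 298 K and 1 atm), from the reactant-side minimum. Both geometries and energies were obtained with the neural network potential OrbMol v2. For this closure we have a barrier that comes to 3.5 kcal/mol. The balance of the step is a reaction energy of -30.8 kcal/mol from the first minimum to the last. The path started from one initial conformer. The potential was fitted to ωB97M-V/def2-TZVPD.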